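The starting material `C[C:5](=O)[O:9]/[CH:8]=[CH:2]\[CH:6]=[N:3]\C1CCC1` carries an acetyl group on O9 and a cyclobutyl group on N3, and the step leads to `C[C:5](=O)[N:3](C1CCC1)/[CH:6]=[CH:2]\[CH:8]=[O:9]`. The step drawn here, read from left to right, is a 1,5-shift of an acyl group from oxygen to nitrogen. C5 is the carbonyl carbon of that acetyl group: it bears a methyl group and a doubly bonded oxygen, and its single bond to O9 ties it to the chain. O9 sits on C8, which carries one hydrogen and is double-bonded to C2. C2 is joined by a single bond to C6, and C6, also with one hydrogen, is double-bonded to N3, the imine nitrogen. N3-C5 forms and O9-C5 breaks. Along the chain, C6-C2 rises to a double bond and C2-C8 drops to a single bond. N3-C6 drops to a single bond and C8-O9 rises to a double bond. The product is an amide: N3 now bears the acetyl group, the cyclobutyl group and C6, and O9 is the oxygen of an aldehyde at C8. Geometries from B3LYP-D3(BJ)/def2-SVP; on them electronic energies in the gas phase, barriers from the reactant at its lowest located minimum. This step's barrier is 18.4 kcal/mol at B3LYP/def2-SVP and 13.4 kcal/mol at B3LYP-D3(BJ)/def2-SVP: it moves by -5.0 kcal/mol. Of its class 146 steps are computed alike: for them that move has a median of -3.3 kcal/mol, and eight of ten lie between -4.8 kcal/mol and -0.8 kcal/mol: this step lies under the lower end of that span. What carries over to a next step computed alike is the barrier at B3LYP/def2-SVP plus the class's median, with an allowance of 2.5 kcal/mol, as an estimate of the barrier at B3LYP-D3(BJ)/def2-SVP: in the class itself that held for eight of ten or more of the steps. This step's own barriers, 18.4 kcal/mol at B3LYP/def2-SVP and 13.4 kcal/mol at B3LYP-D3(BJ)/def2-SVP, differ by 5.0 kcal/mol; the class's median added gives a sum of 15.1 kcal/mol, 1.7 kcal/mol away: within the allowance; the allowance is the greater distance from the median to an end of the span, so a step past the end nearer the median may still lie within it. This step does not belong to the 146 steps counted.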